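`C/[CH:6]=[N+:8](/C)[O-:3].COC(=O)C[C:7]#[CH:2]`

Five atoms make up the ring in which the bonds change: C6, N8 and O3 from one molecule, C7 and C2 from the other. The reaction as drawn is `C/[CH:6]=[N+:8](/C)[O-:3].COC(=O)C[C:7]#[CH:2]>>COC(=O)C[C:7]1=[CH:2][O:3][N:8](C)[C@H:6]1C`. The step drawn here, read from left to right, is a 1,3-dipolar cycloaddition of a nitrone to an alkyne.

Take the partners one at a time. In the nitrone, C6 carries a methyl group and a hydrogen and is double-bonded to N8. N8 carries the second methyl group and the oxygen O3, with a formal positive charge on N8 and a formal negative charge on O3. In the alkyne, C7 and C2 share a triple bond. C2 is the terminal carbon with its hydrogen, and C7 carries a methylene group that leads on to the methyl ester. The ester group stays outside the ring and is drawn alike on both sides.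

Now the right-hand side. Two bonds form: C6-C7 joins carbon to carbon, and O3-C2 joins oxygen to carbon. C6-N8 drops to a single bond. C7-C2 is drawn as a double bond in the product, with the ester side chain still on C7 and the hydrogen still on C2. The product is a five-membered ring holding one oxygen, one nitrogen and three carbons, and its formal charges are gone.

That much can be read from the drawing. For the path itself the calculation has to speak. From here on, unless the sentence names something else, read every energy as electronic energy at B3LYP-D3(BJ)/def2-SVP in the gas phase and every barrier as measured from the complex of the two partners. As for bonds, by bond order is meant the Wiberg bond order in the IAO basis.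

Look at C6-C7 and O3-C2. 1% into the stretch of the path in which the bonds change, the electronic energy at B3LYP-D3(BJ)/def2-SVP in the gas phase stands at 8.1 kcal/mol above the complex of the two partners; C6-C7 is 2.72 Å long (bond order 0.05), O3-C2 is 2.45 Å long (0.07).

Where does the transition state lie? The transition state is reached at 41% of the stretch of the path in which the bonds change.

How high is that point? The calculation gives a barrier of 18.1 kcal/mol at B3LYP-D3(BJ)/def2-SVP in the gas phase, in electronic energy, above the complex of the two partners. Beside that figure stands a barrier of 21.4 kcal/mol at ωB97M-V/def2-TZVP//B3LYP-D3(BJ)/def2-SVP in the gas phase, in electronic energy, above the complex of the two partners.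

Is this transition state early or late? Early or late is judged here by the bond orders: on average the two forming bonds have come 32% of their way at the transition state (early under 40%, late over 60%), which makes it early; the place on the way, in per cent of the stretch, is a second measure. The path runs in one stage.

Now C6-C7 and O3-C2 once more, beyond the transition state. 74% into the stretch of the path in which the bonds change, the electronic energy at B3LYP-D3(BJ)/def2-SVP in the gas phase stands at 2.3 kcal/mol below the complex of the two partners; C6-C7 is 1.80 Å long (bond order 0.78), O3-C2 is 1.74 Å long (0.77). The path goes on beyond the point at 74% of that stretch: the energy there is still 37.4 kcal/mol above the minimum at the product end of the path. The whole step comes with a -39.7 kcal/mol reaction energy at B3LYP-D3(BJ)/def2-SVP in the gas phase, in electronic energy, between the minima at the two ends of the path.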